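Let us begin with what our forecaster could see: the structures and the bonds that change, and not one number from the calculation. You have the same drawing in front of you: `FC(F)[CH2:9][OH:6].C[C:8](C)=[N:4]c1ccc(Br)cc1>>FC(F)[CH:9]=[O:6].C[CH:8](C)[NH:4]c1ccc(Br)cc1`. As drawn, from left to right, this step is an uncatalysed transfer of two hydrogens from an alcohol to an imine. Partner A is `[OH:6][CH2:9]C(F)F`, which bears H6, H9, O6 and C9, and partner B is `C[C:8](C)=[N:4]c1ccc(Br)cc1`, which bears N4 and C8.

What can you read off the drawing alone? In partner A, O6 carries H6, C9 carries H9, and a difluoromethyl group stands next to C9. In partner B, C8 is double-bonded to N4, two methyl groups stand on C8, and N4 bears a benzene ring that carries bromine. Which bonds must change? H9-C9 and O6-H6 break, H9-C8 and H6-N4 form, C9-O6 gains double-bond character, and C8-N4 drops to a single bond.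

Now put yourself in the forecaster's place, with nothing but this drawing. The forecaster pictured all of this as one event, with H6 moving as a proton and H9 as a hydride. The forecaster reasoned that the difluoromethyl group would make hydride departure from C9 harder. It argued that the two methyl groups on C8 would resist hydride attack. The forecaster mistakenly thought that the aryl group would help N4 act as a reasonable proton acceptor, though an N-aryl imine is in fact a weaker base than an N-alkyl one. On the forecaster's reasoning, the proton transfer should be the easier part, and the hydride transfer was expected to carry the barrier. The forecaster assumed a large entropic cost for bringing two molecules together, and it concluded that the free-energy barrier would be high on all these grounds.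

And the geometry? The forecaster pictured the proton slightly on the nitrogen side of the midpoint. It reasoned that H9-C9 would be clearly stretched. The forecaster judged that the transition state would be central, balanced between reactant and product.

Now leave the forecast and turn to the calculation. You need one convention for the energies: what follows is free energy (harmonic, 1 atm) at M06-2X/def2-TZVP on geometries from B3LYP-D3(BJ)/def2-SVP in the gas phase, with each barrier counted from the separated molecules, wherever nothing else is named.

How high is the climb? The optimised structures give a 16.2 kcal/mol barrier in electronic energy above the separated molecules at B3LYP-D3(BJ)/def2-SVP in the gas phase. As free energy, the climb comes out as a 42.7 kcal/mol barrier in free energy (harmonic, 1 atm) above the separated molecules at M06-2X/def2-TZVP//B3LYP-D3(BJ)/def2-SVP in the gas phase. The blind forecast of 40.0 kcal/mol for the barrier in free energy (harmonic, 1 atm) above the separated molecules at M06-2X/def2-TZVP//B3LYP-D3(BJ)/def2-SVP in the gas phase lies 2.7 kcal/mol under the calculated value. And the two ends of the step? They stand apart by a 5.0 kcal/mol reaction energy in free energy (harmonic, 1 atm) between the separate, relaxed molecules of the two sides at M06-2X/def2-TZVP//B3LYP-D3(BJ)/def2-SVP in the gas phase.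

Is this a true saddle point? The structure has a single imaginary frequency of 595i cm-1, and the path has a single stage.

Now follow the hydrogens, and take H6 to begin with. On the oxygen side the path starts from an O6-H6 distance of 0.99 Å at the reactant end of the path, and the saddle point has an O6-H6 distance of 1.57 Å at the transition state. On the nitrogen side the path ends at an H6-N4 distance of 1.02 Å at the product end of the path. The optimised transition state has an H6-N4 distance of 1.08 Å at the transition state. The forecast of 1.22 Å for H6-N4 is 0.14 Å longer than the calculated value.

What about H9? On the side of C9 the path starts from an H9-C9 distance of 1.11 Å at the reactant end of the path, and the saddle point has an H9-C9 distance of 1.26 Å at the transition state. The forecast of 1.32 Å for H9-C9 is 0.06 Å longer than the calculated value and counts as a hit. On the side of C8 you find an H9-C8 distance of 1.52 Å, and the path ends at an H9-C8 distance of 1.12 Å at the product end of the path.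

Which partner pays for reaching this shape? The electronic distortion energy of partner A at B3LYP-D3(BJ)/def2-SVP in the gas phase, 89.0 kcal/mol, is larger than that of partner B, 11.0 kcal/mol. Against that stands an electronic interaction energy of -83.7 kcal/mol between the two distorted partners at the transition state at B3LYP-D3(BJ)/def2-SVP in the gas phase.

And the frontier orbitals? The gap from the HOMO of partner A to the LUMO of partner B at B3LYP-D3(BJ)/def2-SVP, 7.1 eV, is smaller than the gap from the HOMO of partner B to the LUMO of partner A at B3LYP-D3(BJ)/def2-SVP, 7.4 eV. For what comes now, note that charges are IAO charges and bond orders are Wiberg bond orders in the IAO basis, at B3LYP-D3(BJ)/def2-SVP. Where does the charge go? Partner A has taken up 0.11 e of charge at the transition state, and partner B has given up 0.11 e of charge at the transition state.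

How far has each bond come? Around H6, O6-H6 has covered 78% of the way to its product bond order at the transition state, and H6-N4 has covered 76% of the way to its product bond order. Around H9, H9-C9 has covered 37% of the way to its product bond order, and H9-C8 has covered 34% of the way to its product bond order. As for the sequence, along the path O6-H6 and H6-N4 change together, and along the path H9-C9 lags behind H6-N4. On average the four forming and breaking bonds stand at 56% of their change in bond order at the transition state. The blind forecast that the transition state would be central holds: this is a central transition state.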